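`C[C:1](=[O:7])[C:4](C(F)F)=[C:8]=[O:3].[CH:5]#[CH:6]>>C[c:1]1[o:7][cH:5][cH:6][c:8](=[O:3])[c:4]1C(F)F`

`CCC[C:4](=[C:8]=[O:3])[C:1](C)=[O:7].[CH:5]#[CH:6]>>CCC[c:4]1[c:8](=[O:3])[cH:6][cH:5][o:7][c:1]1C`

The pair shown is made of two reactions of a single class: from left to right as drawn, a [4+2] cycloaddition of an alpha-oxoketene with an alkyne to a 4H-pyran-4-one each time.

Same in the difluoromethyl member and the propyl member: the left-hand side holds the alkyne, C5 triple-bonded to C6, and an oxoketene in which C4 is bonded to C1 and double-bonded to C8, C8 is double-bonded to O3, and C1 is double-bonded to O7. The right-hand side of each is one molecule, a six-membered pyranone ring. Its ring atoms run O7, C5, C6, C8, C4, C1, and O3 is the carbonyl oxygen on C8.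

The changes are the same in both members. O7-C5 forms and C8-C6 forms, two new bonds that close the ring. Nothing is drawn as cut apart. C1-C4 rises to a double bond, O7-C1 drops to a single bond, C4-C8 drops to a single bond, and C5-C6 drops to a double bond.

The one changed group is the substituent on C4: difluoromethyl in the difluoromethyl member, propyl in the propyl member. It sits on C4 on both sides, so it stands on an atom whose bonds change. Neither new bond ends on C4: C8-C6 ends on its neighbour C8, and O7-C5 ends further off, on O7.

The reaction energies compared are electronic ones, from the single level B3LYP-D3(BJ)/def2-SVP; two reaction energies within 1.0 kcal/mol of each other are too close to call; otherwise the more negative one is named as the lower; both reaction energies are defined alike: the difference between the separate, relaxed molecules of the two sides, with the left-hand side subtracted; the structures of reactants and products were optimised once, in the gas phase, and both media use them.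

In the gas phase the difluoromethyl member shows a reaction energy of -67.1 kcal/mol, the propyl member one of -65.8 kcal/mol, so that the difluoromethyl member lies 1.3 kcal/mol lower.

In a conductor-like polarizable continuum model of acetonitrile, -65.5 kcal/mol is computed as the reaction energy of the difluoromethyl member, -64.5 kcal/mol as that of the propyl member: a difference of 1.0 kcal/mol, too close to call.

The propyl member's reaction energy less the difluoromethyl member's equals the energy of an exchange on paper, in which the propyl member's reaction runs forwards and the difluoromethyl member's backwards.

As the medium changes, the difluoromethyl member's reaction energy shifts by +1.6 kcal/mol, the propyl member's by +1.3 kcal/mol: the difference goes from +1.3 kcal/mol to +1.0 kcal/mol, a change of 0.3 kcal/mol.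

For 333 pairs from 229 reactions of the class, a pair's difference changes by a median of 0.4 kcal/mol, against 0.9 kcal/mol for a reaction energy alone, both as sizes; in eight pairs out of ten the change is 1.1 kcal/mol or less; a lower member can be named in the gas phase in 217 pairs: in the conductor-like model of acetonitrile the same member is lower in 196, the other in 1, and the call is too close in 20; this pair was itself counted.

Given a further pair from this class, take the difference in the conductor-like model of acetonitrile to be its value in the gas phase: within 1.1 kcal/mol of that value eight times out of ten; in 196 of the 217 ranked pairs the lower member stays the same; single reaction energies are shifted at least twice as much, 0.9 kcal/mol against 0.4 kcal/mol in the median; the accuracy of the continuum model is not what these counts test.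

The rule, applied to this pair, misses by 0.3 kcal/mol, within the 1.1 kcal/mol allowed; and a ranking is possible in the gas phase (the difluoromethyl member lower) but not in the conductor-like model of acetonitrile.

How often such an estimate holds was counted on some computed cases of the class; for further cases it may hold less often.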